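`C[C:2]#[N+:3][O-:7].FC(F)(F)Oc1ccc([C:8]#[N:1])cc1`

Five atoms, C2, N3, O7, C8 and N1, make up the ring in which the bonds change in `C[C:2]#[N+:3][O-:7].FC(F)(F)Oc1ccc([C:8]#[N:1])cc1>>C[c:2]1[n:3][o:7][c:8](-c2ccc(OC(F)(F)F)cc2)[n:1]1`. As drawn, from left to right, this step is a 1,3-dipolar cycloaddition of a nitrile oxide to a cyano group. On the left stand two molecules. The nitrile oxide `C[C:2]#[N+:3][O-:7]` is a chain of three reacting atoms: C2 is triple-bonded to N3, N3 bears a formal positive charge, and O7, at the end of the chain, bears a formal negative charge. The other reactant, `[N:1]#[C:8]c1ccc(OC(F)(F)F)cc1`, is a benzene ring carrying a cyano group, in which C8 is triple-bonded to the end nitrogen N1. On the right stands one molecule, `C[c:2]1[n:3][o:7][c:8](-c2ccc(OC(F)(F)F)cc2)[n:1]1`, an oxadiazole ring with no formal charge on any atom. Two bonds are new on that side. C2-N1 forms between the carbon of the nitrile oxide and the nitrogen of the cyano group. O7-C8 forms between the oxygen of the nitrile oxide and the carbon of the cyano group. No link between two atoms is gone outright. With alternating bonds drawn in the product ring, C2-N3 is a double bond where the left side has a triple bond, and the same goes for N1-C8. Of the five reacting atoms, the two carbons alone carry a substituent: a methyl group on C2, and on C8 the benzene ring, whose trifluoromethoxy group stands para to C8. The class is one in which two molecules become one; geometries, harmonic frequencies and energies are all computed at B3LYP-D3(BJ)/def2-SVP in the gas phase; both reaction energies are differences between the separate, relaxed molecules of the two sides, product side less reactant side. The correction of this step is +4.2 kcal/mol: its reaction energy is -58.1 kcal/mol in electronic energy and -53.9 kcal/mol with zero-point energy. Zero-point energy is what vibrations hold even at absolute zero; where two molecules join, part of their translation and rotation turns into new vibrations, which add to the product side's zero-point energy. Over all 22,029 computed steps in which two molecules become one, whatever their class, none larger than 28 non-hydrogen atoms, around a median of +4.5 kcal/mol, four in five of the corrections lie from +3.4 kcal/mol to +5.6 kcal/mol; so a step of no known class is estimated by its electronic reaction energy plus 4.5 kcal/mol, with 1.1 kcal/mol as the margin. That count is mostly of cycloadditions, though, and a whole class of any kind can lie outside its margin. For the 66 steps counted in this class alone the correction has a median of +4.1 kcal/mol and spans +3.7 kcal/mol to +5.3 kcal/mol in four cases of five; this step's own correction lies inside that range. For a further step of the class: add 4.1 kcal/mol to its electronic reaction energy to obtain the one with zero-point energy; margin 1.2 kcal/mol (how far that range reaches from its median); the margins told here describe the correction's spread, not the reaction energy's accuracy. Here the rule by the count of molecules yields -53.6 kcal/mol and the calculation -53.9 kcal/mol: a gap of 0.3 kcal/mol, inside that rule's margin of 1.1 kcal/mol. By the class's median, -58.1 kcal/mol plus 4.1 kcal/mol, the estimate for this step is -54.0 kcal/mol: a gap of 0.1 kcal/mol to the computed -53.9 kcal/mol, inside the class's margin of 1.2 kcal/mol; the nearer estimate is the class's.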